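Start with the groups around the reacting atoms in this step: `C[C:8]1(C)[CH:3]=[CH:4][C:6](c2ccccc2F)=[CH:9][S:2]1>>C[C:8](C)=[CH:3]/[CH:4]=[C:6](/c1ccccc1F)[CH:9]=[S:2]`. On the left, the ring has six atoms: S2, C8, C3, C4, C6 and C9. C8 is the saturated ring carbon. It carries two methyl groups and sits between S2 and C3. C6 carries a phenyl ring with a fluorine ortho to the attachment, and C9, with one hydrogen, links C6 to S2. Sulfur has nothing on it beyond its two ring bonds.

On the right, the ring is open: S2-C8 breaks. S2-C9 rises to a double bond, which puts the sulfur at one end of the chain. C8-C3 rises to a double bond, which leaves the two methyl groups at the other end. C4-C6 rises to a double bond. C3-C4 drops to a single bond, and C6-C9 drops to a single bond. As drawn, from left to right, this step is a six-electron ring opening of a 2H-thiopyran, in which the bond from sulfur to the saturated ring carbon breaks, to an open-chain thiocarbonyl compound with a cis middle double bond.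

Anyone holding this ring in a flask has two plain questions. How high is the barrier to breaking S2-C8, and how far does that number differ from level to level? And where does the open chain stand in energy against the ring?

The saddle point and the minima on both sides were optimised at B3LYP-D3(BJ)/def2-SVP in the gas phase, and each other level below is a single point on those structures. The level is B3LYP-D3(BJ)/def2-SVP in the gas phase and the energies are given in electronic energy, unless something else is named; a barrier is counted from the reactant at its lowest located minimum.

For the ring opening, the calculation finds a barrier in electronic energy above the reactant at its lowest located minimum at B3LYP-D3(BJ)/def2-SVP in the gas phase that comes to 24.0 kcal/mol. The single points begin with a barrier in electronic energy above the reactant at its lowest located minimum at B3LYP/6-31G(d)//B3LYP-D3(BJ)/def2-SVP in the gas phase that comes to 23.2 kcal/mol. Next in line stands a barrier in electronic energy above the reactant at its lowest located minimum at B3LYP/def2-SVP//B3LYP-D3(BJ)/def2-SVP in the gas phase that comes to 23.9 kcal/mol. A change of basis set brings a barrier in electronic energy above the reactant at its lowest located minimum at B3LYP-D3(BJ)/def2-TZVP//B3LYP-D3(BJ)/def2-SVP in the gas phase that comes to 24.2 kcal/mol. Another functional brings a barrier in electronic energy above the reactant at its lowest located minimum at PBE0-D3(BJ)/def2-SVP//B3LYP-D3(BJ)/def2-SVP in the gas phase that comes to 28.2 kcal/mol. One further functional brings a barrier in electronic energy above the reactant at its lowest located minimum at ωB97X-D/def2-SVP//B3LYP-D3(BJ)/def2-SVP in the gas phase that comes to 29.6 kcal/mol.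

Now the open chain `CC(C)=C/C=C(\C=S)c1ccccc1F` against the ring `CC1(C)C=CC(c2ccccc2F)=CS1`. On the optimised structures, the calculation returns a 13.5 kcal/mol reaction energy in electronic energy between the separate, relaxed molecules of the two sides at B3LYP-D3(BJ)/def2-SVP in the gas phase. The single points open with an 8.5 kcal/mol reaction energy in electronic energy between the separate, relaxed molecules of the two sides at B3LYP/6-31G(d)//B3LYP-D3(BJ)/def2-SVP in the gas phase. Then comes a 10.0 kcal/mol reaction energy in electronic energy between the separate, relaxed molecules of the two sides at B3LYP/def2-SVP//B3LYP-D3(BJ)/def2-SVP in the gas phase. The change of basis set brings a 12.5 kcal/mol reaction energy in electronic energy between the separate, relaxed molecules of the two sides at B3LYP-D3(BJ)/def2-TZVP//B3LYP-D3(BJ)/def2-SVP in the gas phase. The remaining two functionals bring an 18.1 kcal/mol reaction energy in electronic energy between the separate, relaxed molecules of the two sides at PBE0-D3(BJ)/def2-SVP//B3LYP-D3(BJ)/def2-SVP in the gas phase and a 17.1 kcal/mol reaction energy in electronic energy between the separate, relaxed molecules of the two sides at ωB97X-D/def2-SVP//B3LYP-D3(BJ)/def2-SVP in the gas phase.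

Back to the barrier, with each single point set against the level of the structures. Take them in turn. For the first, in electronic energy in the gas phase, the change from B3LYP-D3(BJ)/def2-SVP to B3LYP/6-31G(d)//B3LYP-D3(BJ)/def2-SVP moves the barrier, counted from the reactant at its lowest located minimum, by 0.8 kcal/mol, which counts as about the same. The dispersion term has a line of its own: at B3LYP-D3(BJ)/def2-SVP, in electronic energy, the D3(BJ) dispersion term moves the barrier, counted from the reactant at its lowest located minimum, by 0.1 kcal/mol, which counts as about the same. Turning to the basis set, in electronic energy in the gas phase, the change from B3LYP-D3(BJ)/def2-SVP to B3LYP-D3(BJ)/def2-TZVP//B3LYP-D3(BJ)/def2-SVP moves the barrier, counted from the reactant at its lowest located minimum, by 0.2 kcal/mol, which counts as about the same. Turning to the other two functionals, in electronic energy in the gas phase, the change from B3LYP-D3(BJ)/def2-SVP to PBE0-D3(BJ)/def2-SVP//B3LYP-D3(BJ)/def2-SVP raises the barrier, counted from the reactant at its lowest located minimum, by 4.2 kcal/mol. For the last of them, in electronic energy in the gas phase, the change from B3LYP-D3(BJ)/def2-SVP to ωB97X-D/def2-SVP//B3LYP-D3(BJ)/def2-SVP raises the barrier, counted from the reactant at its lowest located minimum, by 5.6 kcal/mol.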